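Where on its path does the saddle point of this step lie, and does this step go with the others of its class?

Let us start with what the drawing itself gives you: `C[C:7]#[N+:1][N-:9][C:6](c1ccoc1)=[O:4]>>C[c:7]1[n:1][n:9][c:6](-c2ccoc2)[o:4]1`. Look at the groups around the reacting atoms. C7 carries a methyl group, and beyond that it has its triple bond to N1. N1 bears the formal positive charge, and N9, its neighbour, bears the formal negative charge. N9 is joined in turn to C6, the carbonyl carbon, whose double bond runs to O4. The other substituent on C6 is a furan ring, attached through a ring carbon one atom removed from the ring oxygen. That furan ring has no labelled atom, and its bonds stand outside the changes of this step.

The step drawn here, read from left to right, is a ring closure of an N-acyl nitrile imine to a 1,3,4-oxadiazole.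

Now follow the atoms from left to right. The reactant is an open chain with the methyl group at one end and the furan ring at the other. The product holds a five-membered ring beside the furan ring, and a single reactant gives a single product, with no atom lost or gained. Going round the new ring from the oxygen, you meet O4, C7, N1, N9, C6 and then O4 again. Both ends of the new bond lie in the one molecule, with N1, N9 and C6 as the three atoms linking them.

One bond forms in this step, and no bond is drawn as breaking. C7-O4 is the new bond, between the carbon carrying the methyl group and the carbonyl oxygen. C6-O4 drops to a single bond. N9-C6 gains double-bond character. C7-N1, a triple bond in the reactant, is a ring bond in the product. The formal charges on N1 and N9 are gone on the right, where the product is drawn as a neutral ring. The methyl group stays on C7 and the furan ring stays on C6 from one side of the drawing to the other, and O4 now has C7 and C6 as its two ring neighbours.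

Your question is about the new bond C7-O4: how much of it exists at the saddle point? There the structures run out, and the calculation takes over.

A bond's progress is the share made of its change in Wiberg bond order from end to end of the path; the energies, electronic, in the gas phase, at B3LYP-D3(BJ)/def2-SVP, count from the minimum at the reactant end of the path. 6.9 kcal/mol is the barrier, -31.7 kcal/mol the reaction energy. The saddle point has C7-O4 at 2.32 Å (bond order 0.21). The forming bond has come 16% of its way at the saddle point; the 97 steps of its class computed alike show a median of 16%, eight of ten between 15% and 17%: this step lies at that median. These steps split at their median reaction energy, -31.8 kcal/mol: the more downhill half has its saddle points at a median of 16%, the other half at 16%: within a point of each other: in this class the two halves do not part; this step is of the less downhill half. Its class beside two others computed alike, in the order of their median reaction energies; each gives that median and the median of how far the bonds have come at the saddle points: 154 steps of the kind a 1,3-dipolar cycloaddition of an azide to an alkyne: -66.5 kcal/mol, 22%; this step's own class, 97 steps: -31.8 kcal/mol, 16%; 35 steps of the kind a [2+2] cycloreversion of a cyclobutanone to a ketene and an alkene: +22.7 kcal/mol, 52%. Eight of ten or more of the steps of this step's class keep within one point of its median; allow for as much on a next step of the class. On the same geometries the more reliable ωB97M-V/def2-TZVP gives this step a reaction energy of -39.8 kcal/mol. At ωB97M-V/def2-TZVP the median reaction energy for this step's class would be about -41 kcal/mol in place of -31.8 kcal/mol.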